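Two bonds have to be made in `O=C1CC[N+:6](=[CH2:1])[N-:9]1.Fc1ccccc1C[C:3]#[CH:7]>>O=C1CC[N:6]2[CH2:1][C:3](Cc3ccccc3F)=[CH:7][N:9]12`: C1-C3 and N9-C7. No bond is drawn as breaking outright. C1-N6, drawn double, drops to a single bond, and C3-C7 is drawn triple on the left and double on the right. C1 is the methylene end on N6, which carries the formal plus charge. N9, next to the carbonyl group, carries the formal minus charge. In the alkyne, C7 bears one hydrogen and C3 bears the fluorinated benzyl group. So C1 closes onto the carbon with the substituent, and N9 closes onto the carbon with the hydrogen. The product as drawn has two five-membered rings that share one nitrogen-nitrogen bond.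

As drawn, from left to right, this step is a 1,3-dipolar cycloaddition of an azomethine imine to an alkyne.

How high is the barrier at the level where the structures were found? The saddle point and the minima on both sides were optimised at B3LYP-D3(BJ)/def2-SVP in gas phase, and every other level here is a single-point calculation on those structures. Unless something else is named, barriers are counted from the complex of the two partners and given in electronic energy, in the gas phase, at B3LYP-D3(BJ)/def2-SVP. For the geometry's own level, the calculation gives a barrier of 15.0 kcal/mol at B3LYP-D3(BJ)/def2-SVP in the gas phase, in electronic energy, above the complex of the two partners.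

What do the other levels give on the same structures? Going one functional at a time, the saddle point comes out with a barrier of 14.8 kcal/mol at B3LYP/6-31G(d)//B3LYP-D3(BJ)/def2-SVP in the gas phase, in electronic energy, above the complex of the two partners. The next basis set brings a barrier of 15.4 kcal/mol at B3LYP/def2-SVP//B3LYP-D3(BJ)/def2-SVP in the gas phase, in electronic energy, above the complex of the two partners. The second functional appears with two basis sets, and they yield a barrier of 13.0 kcal/mol at PBE0-D3(BJ)/def2-SVP//B3LYP-D3(BJ)/def2-SVP in the gas phase, in electronic energy, above the complex of the two partners and a barrier of 15.2 kcal/mol at PBE0-D3(BJ)/def2-TZVP//B3LYP-D3(BJ)/def2-SVP in the gas phase, in electronic energy, above the complex of the two partners. The remaining level arrives at a barrier of 19.1 kcal/mol at ωB97X-D/6-311+G(d,p)//B3LYP-D3(BJ)/def2-SVP in the gas phase, in electronic energy, above the complex of the two partners.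

How much energy separates the two ends of the path? For the geometry's own level, the step has a reaction energy of -51.6 kcal/mol at B3LYP-D3(BJ)/def2-SVP in the gas phase, in electronic energy, between the minima at the two ends of the path. The next two levels come out with a reaction energy of -52.5 kcal/mol at B3LYP/6-31G(d)//B3LYP-D3(BJ)/def2-SVP in the gas phase, in electronic energy, between the minima at the two ends of the path and a reaction energy of -53.7 kcal/mol at B3LYP/def2-SVP//B3LYP-D3(BJ)/def2-SVP in the gas phase, in electronic energy, between the minima at the two ends of the path. The second functional, on its two basis sets, yields a reaction energy of -61.4 kcal/mol at PBE0-D3(BJ)/def2-SVP//B3LYP-D3(BJ)/def2-SVP in the gas phase, in electronic energy, between the minima at the two ends of the path and a reaction energy of -55.1 kcal/mol at PBE0-D3(BJ)/def2-TZVP//B3LYP-D3(BJ)/def2-SVP in the gas phase, in electronic energy, between the minima at the two ends of the path. The remaining level ends at a reaction energy of -51.0 kcal/mol at ωB97X-D/6-311+G(d,p)//B3LYP-D3(BJ)/def2-SVP in the gas phase, in electronic energy, between the minima at the two ends of the path.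

How far does each barrier stand from that of the geometry's own level? Taking the levels in the same order, with B3LYP-D3(BJ)/def2-SVP as the reference, B3LYP/6-31G(d)//B3LYP-D3(BJ)/def2-SVP moves the barrier, counted from the complex of the two partners, by no more than 0.2 kcal/mol, in electronic energy in the gas phase: the two values count as about the same. For the next basis set, with B3LYP-D3(BJ)/def2-SVP as the reference, B3LYP/def2-SVP//B3LYP-D3(BJ)/def2-SVP moves the barrier, counted from the complex of the two partners, by no more than 0.4 kcal/mol, in electronic energy in the gas phase: the two values count as about the same. Turning to the second functional, with B3LYP-D3(BJ)/def2-SVP as the reference, PBE0-D3(BJ)/def2-SVP//B3LYP-D3(BJ)/def2-SVP gives a barrier, counted from the complex of the two partners, that is 2.0 kcal/mol lower, in electronic energy in the gas phase. With its other basis set, with B3LYP-D3(BJ)/def2-SVP as the reference, PBE0-D3(BJ)/def2-TZVP//B3LYP-D3(BJ)/def2-SVP moves the barrier, counted from the complex of the two partners, by no more than 0.2 kcal/mol, in electronic energy in the gas phase: the two values count as about the same. For the remaining level, with B3LYP-D3(BJ)/def2-SVP as the reference, ωB97X-D/6-311+G(d,p)//B3LYP-D3(BJ)/def2-SVP gives a barrier, counted from the complex of the two partners, that is 4.1 kcal/mol higher, in electronic energy in the gas phase.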